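The question is how high the barrier of the step `CC(=O)N/[CH:9]=[CH:5]/[CH:3]=[CH:2]/CCC[CH:6]=[CH2:7]>>CC(=O)N[C@@H:9]1[CH2:7][C@H:6]2CCC[C@@H:2]2[CH:3]=[CH:5]1` lies and where on its path the transition state stands.

The structures come first. C9 carries the nitrogen of the acetylamino group and stands at one end of the unit C9, C5, C3, C2, which is drawn with double bonds at C5-C9 and C2-C3. C3 and C5 carry hydrogen alone. C2, at the other end of that unit, carries a chain of three methylene groups, and this chain ends at C6. C6 is double-bonded to C7, a methylene end with no further group on it. The chain ties C2 to C6 within one molecule. Two bonds form: C2-C6 and C9-C7. C6-C7, C5-C9 and C2-C3 each drop to a single bond, and C3-C5 rises to a double bond. The product as drawn holds a six-membered ring fused to a five-membered ring, with the acetylamino group on the six-membered ring and one double bond left in that ring. Three ring carbons of the product, C9, C6 and C2, are drawn as stereocentres.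

The step drawn here, read from left to right, is an intramolecular Diels-Alder reaction. In the calculation the saddle point has a trans ring fusion.

The path is now followed from its reactant end. Energies and bond orders come next, and their setting is named here. The setting, unless another is named: electronic energy, B3LYP-D3(BJ)/def2-SVP, the gas phase, with a barrier measured from the minimum at the reactant end of the path. Throughout, by bond order is meant the Wiberg bond order in the IAO basis, by charge the IAO charge.

Begin at the atoms that must meet, C2 with C6 and C9 with C7. 25% of the way along the stretch of the path in which the bonds change, the electronic energy at B3LYP-D3(BJ)/def2-SVP in the gas phase lies 15.6 kcal/mol above the minimum at the reactant end of the path; C2-C6 measures 2.40 Å (bond order 0.14), C9-C7 measures 2.49 Å (0.13).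

Where does the transition state lie? The transition state is reached at 48% of the stretch of the path in which the bonds change.

How high does the energy stand at that point? The calculation gives a barrier of 20.8 kcal/mol at B3LYP-D3(BJ)/def2-SVP in the gas phase, in electronic energy, above the minimum at the reactant end of the path. Beside it stands a barrier of 24.2 kcal/mol at ωB97M-V/def2-TZVP//B3LYP-D3(BJ)/def2-SVP in the gas phase, in electronic energy, above the minimum at the reactant end of the path.

How far have the two forming bonds changed there? The two forming bonds have made 38% of their change in bond order at the transition state, on average: by that measure (under 40% early, over 60% late) it is early; where it lies on the way, in per cent of the stretch, is another measure. The path has a single stage.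

Now C2-C6 and C9-C7 again, the two bonds that close the rings. 49% of the way along the stretch of the path in which the bonds change, the electronic energy at B3LYP-D3(BJ)/def2-SVP in the gas phase lies 20.8 kcal/mol above the minimum at the reactant end of the path; C2-C6 measures 2.13 Å (bond order 0.41), C9-C7 measures 2.24 Å (0.39). The point at 49% of that stretch is not the path's end: its energy stands 50.1 kcal/mol above the minimum at the product end of the path. The step has a reaction energy of -29.3 kcal/mol at B3LYP-D3(BJ)/def2-SVP in the gas phase, in electronic energy, between the minima at the two ends of the path.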